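The bonds to make and break, as drawn in `c1ccc2[n:3]cc(cc2c1)C#CCCC#Cc1cc2c(nc1)cccc2.C[CH2:8][Br:9]>>[n+:3]1([CH2:8]C)c2ccccc2cc(C#CCCC#Cc2cnc3c(c2)cccc3)c1.[Br-:9]`: N3-C8 forms and C8-Br9 breaks. The step is a substitution of halide by a pyridine-type nitrogen. Reading the drawing: the substrate carries two identical fused ring systems, one at each end of a chain with two triple bonds, and the ring holding N3 is the one that reacts. C8 is the methylene carbon of the bromoethane. In the product, N3 bears the ethyl group and a formal positive charge, and Br9 stands alone as bromide.

Open questions for these notes: how high is the saddle point of this step? Does that figure stay put when the kind of energy changes? And what is it counted from?

Convention for what comes next: barriers start from the separate molecules, as gas-phase electronic energy, except where stated. The energies and coordinates rest on OrbMol v2 (a neural network potential). The saddle point of this step comes with a 28.5 kcal/mol barrier in electronic energy above the separate molecules. The barrier comes from a single initial conformer.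

Now the kind of energy, going on from the bare electronic number. The treatment of low modes after Grimme gives each vibration an entropy between that of a harmonic oscillator and that of a free rotor, closer to the rotor the softer the vibration, while zero-point energy and enthalpy stay harmonic. On the scale of free energy (298 K and 1 atm, low modes after Grimme), the barrier from the separate molecules lies 13.4 kcal/mol higher than in electronic energy. The figure to keep for this kind is a 41.9 kcal/mol barrier in free energy above the isolated molecules.

Now the zero. Two partners mean two possible zeros: the separated molecules, or the pair that they form. The electronic barrier is 6.5 kcal/mol higher from the complex of the two partners than from the isolated molecules. The second zero gives a 35.0 kcal/mol barrier in electronic energy above the two partners' complex. Same saddle point and same zero, with the other kind of energy: a 35.8 kcal/mol barrier in free energy above the partners' complex. The potential imitates ωB97M-V/def2-TZVPD.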